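Look at what the forecaster had on its desk. It could see the two structures, the bonds that change, the level, the medium and the question asked; it could see no number from the calculation, neither an energy nor a length. You get the same view: `C[C:7](=[C:2]=N)/[CH:3]=[CH:8]\C>>[H]/N=[C:2]1/[C:7]2(C)[CH:3]1[CH:8]2C`.

Read it with me from the left. What is the chain? C7 carries a methyl group and is double-bonded to C2, and C2 is double-bonded to nitrogen, so that end is a row of two double bonds. C7 is also joined to C3, and C3 is double-bonded to C8, which carries another methyl group. Four carbons in a row, then: C2, C7, C3, C8. What has to happen? C7-C8 forms and C3-C2 forms, each new bond reaching across one atom of the chain. On the right you see two three-membered rings sharing one bond. C2 keeps its double bond to nitrogen, outside the rings.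

What would you say from this alone? The forecaster reasoned that the open chain must pay dearly for two small rings, and it expected a strongly uphill step with a barrier to match. The forecaster expected a transition state resembling the product, since the product should lie far above the reactant. It expected both new bonds to be short already at that point. The forecaster thought C2 the most electrophilic site of the chain, and it expected C3-C2 to be shorter than C7-C8 at the saddle point.

Now to the calculation. How high is the climb? Unless something else is named, an energy here is an electronic energy at ωB97M-V/def2-TZVP on geometries from B3LYP-D3(BJ)/def2-SVP in the gas phase, and a barrier is counted from the minimum at the reactant end of the path. With the saddle point and the minima on both sides kept as optimised at B3LYP-D3(BJ)/def2-SVP, the barrier in electronic energy above the minimum at the reactant end of the path in the gas phase comes to 62.9 kcal/mol at B3LYP-D3(BJ)/def2-SVP, 62.7 kcal/mol at M06-2X/def2-TZVP and 64.4 kcal/mol at ωB97M-V/def2-TZVP. The blind forecast of 55.0 kcal/mol for the barrier in electronic energy above the minimum at the reactant end of the path at ωB97M-V/def2-TZVP//B3LYP-D3(BJ)/def2-SVP in the gas phase was 9.4 kcal/mol too low. And the far end of the path? Here the calculation has a reaction energy in electronic energy between the minima at the two ends of the path at ωB97M-V/def2-TZVP//B3LYP-D3(BJ)/def2-SVP in the gas phase that comes to 16.1 kcal/mol.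

Next, the saddle point itself. It carries a single imaginary frequency of 409i cm-1, and the path has a single stage. Take the new bonds one at a time. The optimised saddle point has C7-C8 at 2.22 Å at the transition state. The forecast of 2.05 Å for C7-C8 was 0.17 Å too short. Its partner in the closure comes out as C3-C2 at 1.56 Å. The forecast of 1.90 Å for C3-C2 was 0.34 Å too long. Where do the two end up? The path finishes with C7-C8 at 1.50 Å at the product end of the path and C3-C2 at 1.46 Å.

Lengths are one measure of a bond. Charges are IAO charges and bond orders are Wiberg bond orders in the IAO basis, at B3LYP-D3(BJ)/def2-SVP. At the saddle point you find C7-C8 with a bond order of 0.42 at the transition state and C3-C2 with a bond order of 0.80. The old chain shows C7-C2 with a bond order of 1.32, C7-C3 with a bond order of 0.76 and C3-C8 with a bond order of 1.30. What about the charges on the two carbons that C7-C8 joins? The calculation sets -0.12 e on C7 at the reactant end of the path beside -0.06 e on C7 at the transition state. For the other end it sets -0.14 e on C8 at the reactant end of the path beside -0.06 e on C8 at the transition state.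

Where does the motion sit in the saddle point's one downhill direction? C7-C8 makes up 85% of the stretching of the two forming bonds in the imaginary mode, and C3-C2 makes up 15% of the stretching of the two forming bonds in the imaginary mode. How far has each new bond come? C7-C8 has made 43% of its change in bond order at the transition state, and C3-C2 has made 78% of its change in bond order. On average the two forming bonds stand at 60% of their change in bond order, and the calculation adds a synchronicity of 0.71 at the transition state. That leaves the look of the saddle point as a whole: the blind forecast that the transition state would be late holds: the transition state is late.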